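Look at the reactant with me before any energy comes in. In `CN(N)[CH2:2][CH2:5][OH:8]` the carbon C2 is a methylene group bonded to a nitrogen, and that nitrogen also carries a methyl group and an amino group. On its other side C2 is bonded to C5. What sits on C5? Two hydrogens, one of them H5, and the hydroxyl oxygen O8.

Now read the products. One is `CN(N)[CH3:2]`, in which C2 has become a methyl group holding the former H5. The other is `[H]/[O+:8]=[C-:5]\[H]`, a small fragment made of C5, O8 and one hydrogen on each, drawn with a negative formal charge on C5 and a positive one on O8. Which bonds have to change to get you there? C2-C5 breaks, and the molecule falls into two fragments. C5-H5 breaks, and C2-H5 forms, which means that H5 passes from one carbon to its neighbour. C5-O8 rises to a double bond as drawn. At the saddle point the reacting atoms C2, H5 and C5 form a ring of three atoms.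

You now have a question that drawings leave open. How high is the barrier for such a step, and how much does that number move when the level of theory changes? The saddle point and the minima on both sides of it were optimised once, at B3LYP-D3(BJ)/def2-SVP; each other level is a single point on those geometries. A convention comes ahead of the numbers: barriers are counted from the minimum at the reactant end of the path; unless something else is named they are given in electronic energy, in the gas phase, at B3LYP-D3(BJ)/def2-SVP.

Start with the geometry's own level, where the calculation finds a barrier in electronic energy above the minimum at the reactant end of the path at B3LYP-D3(BJ)/def2-SVP in the gas phase that comes to 103.8 kcal/mol. The products' side of the path comes with a 59.1 kcal/mol reaction energy in electronic energy between the minima at the two ends of the path at B3LYP-D3(BJ)/def2-SVP in the gas phase.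

What remains if you take the dispersion term away? You get a barrier in electronic energy above the minimum at the reactant end of the path at B3LYP/def2-SVP//B3LYP-D3(BJ)/def2-SVP in the gas phase that comes to 103.7 kcal/mol, and alongside it a 59.0 kcal/mol reaction energy in electronic energy between the minima at the two ends of the path at B3LYP/def2-SVP//B3LYP-D3(BJ)/def2-SVP in the gas phase. Put as a shift, at B3LYP-D3(BJ)/def2-SVP, in electronic energy, the D3(BJ) dispersion term moves the barrier, counted from the minimum at the reactant end of the path, by 0.2 kcal/mol, which counts as about the same.

Then turn to the third level. Here the single points yield a barrier in electronic energy above the minimum at the reactant end of the path at M06-2X/def2-TZVP//B3LYP-D3(BJ)/def2-SVP in the gas phase that comes to 105.3 kcal/mol, with a 62.1 kcal/mol reaction energy in electronic energy between the minima at the two ends of the path at M06-2X/def2-TZVP//B3LYP-D3(BJ)/def2-SVP in the gas phase. And the shift of the barrier against where you started? Set against B3LYP-D3(BJ)/def2-SVP, M06-2X/def2-TZVP//B3LYP-D3(BJ)/def2-SVP raises the barrier, counted from the minimum at the reactant end of the path, by 1.4 kcal/mol, both in electronic energy in the gas phase.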